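A: The forecaster had these structures and the two bonds that change, and no number from the calculation: `C(#C)C[N:3](Cc1ccccc1)CCCOc1ccc2c(NC(=O)CC2)c1.C[CH2:9][Br:6]>>C#CC[N@+:3](CCCOc1ccc2c(c1)NC(=O)CC2)(Cc1ccccc1)[CH2:9]C.[Br-:6]`

B: What can anyone read off that drawing?

A: N3 is a tertiary amine nitrogen. It carries a propargyl group, a benzyl group and a propyl chain that ends in an ether oxygen. C9 is the methylene carbon of the bromoethane, bonded to a methyl group and to Br6. N3-C9 forms and C9-Br6 breaks. The drawing shows an SN2 attack on an alkyl halide by a tertiary amine.

B: How did the forecaster picture it?

A: It pictured the lone pair on N3 entering behind C9 while the bromide left. The forecaster reasoned that separating the developing charges would be costly. It argued that the three arms on N3 would make a fourth bond expensive. The methyl group on C9 should also hinder the approach from behind. The forecaster thought that the propargyl and benzyl groups would make N3 somewhat less nucleophilic.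

B: Did it see anything pulling the other way?

A: The forecaster reasoned that bromide would be a good leaving group. It also expected the large, polarisable substrate to stabilise the growing charge. From that balance it guessed one figure for the barrier.

B: And the geometry of the transition state?

A: The forecaster reasoned that the bromide would have to be largely gone before the new bond paid back. It guessed that C9-Br6 would be stretched well beyond its normal length, and that N3-C9 would be only moderately longer than in the finished ammonium.

B: Now the calculation. What stands behind its numbers?

A: The neural network potential OrbMol v2 produced energies and coordinates. The measure is gas-phase electronic energy, from the partners' complex, except where stated.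

B: What is the barrier?

A: The computation yields a barrier of 31.1 kcal/mol. The blind guess of 26.0 kcal/mol for the barrier ended up 5.1 kcal/mol too low. The path was traced from one initial conformer.

B: What do the two bonds look like at the saddle point?

A: GFN2-xTB provided the Wiberg bond orders and the charges. The saddle point carries N3-C9 with a bond order of 0.36 in the transition state and C9-Br6 with a bond order of 0.50.

B: Give me the distances, the forming bond to begin with.

A: Its reference is N3-C9 at 1.52 Å in the path's last minimum. The computed saddle point has N3-C9 measuring 1.99 Å at the transition state. The forecast of 2.05 Å for N3-C9 turned out 0.06 Å too long.

B: And the breaking bond?

A: Its reference is C9-Br6 at 1.95 Å at the path's start. The saddle point shows C9-Br6 at 2.56 Å at the transition state. The forecast of 2.55 Å for C9-Br6 turned out 0.01 Å too short. The potential stands in for ωB97M-V in def2-TZVPD.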